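Two new bonds are needed in `CC/[CH:2]=[N+:1](/C)[O-:4].C[C:7]#[C:5]C(F)(F)F>>CC[C@@H:2]1[N:1](C)[O:4][C:7](C)=[C:5]1C(F)(F)F`: C2-C5 forms and O4-C7 forms. C2-N1 drops to a single bond, and C5-C7, drawn triple on the left, stands double on the right. The product ring holds five atoms: C2, N1, O4, C7 and C5.

The step drawn here, read from left to right, is a 1,3-dipolar cycloaddition of a nitrone to an alkyne.

Before anyone quotes a barrier for this step, two things have to be known. Which kind of energy is meant? From which starting point is it counted? A barrier needs a convention: the setting, unless another is named: electronic energy, ωB97M-V/def2-TZVP//B3LYP-D3(BJ)/def2-SVP, the gas phase, with a barrier measured from the separated molecules. The calculation finds a barrier of 8.1 kcal/mol above the separated molecules, in electronic energy at ωB97M-V/def2-TZVP//B3LYP-D3(BJ)/def2-SVP in the gas phase.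

That figure is the bare electronic energy, and a sceptic asks what the vibrations do to it. With them included, the saddle point carries a barrier of 9.2 kcal/mol above the separated molecules, in electronic energy with zero-point energy at ωB97M-V/def2-TZVP//B3LYP-D3(BJ)/def2-SVP in the gas phase. What about enthalpy? Here the step has a barrier of 8.7 kcal/mol above the separated molecules, in enthalpy at ωB97M-V/def2-TZVP//B3LYP-D3(BJ)/def2-SVP in the gas phase. And once free energy is taken? The same saddle point now carries a barrier of 22.3 kcal/mol above the separated molecules, in free energy (harmonic, 1 atm) at ωB97M-V/def2-TZVP//B3LYP-D3(BJ)/def2-SVP in the gas phase.

That number still rests on a treatment of the soft vibrations. The treatment of low modes after Grimme gives each vibration an entropy between that of a harmonic oscillator and that of a free rotor, the closer to the rotor the softer the vibration, while zero-point energy and enthalpy stay harmonic. Applied here, it yields a barrier of 22.6 kcal/mol above the separated molecules, in free energy (low modes after Grimme, 1 atm) at ωB97M-V/def2-TZVP//B3LYP-D3(BJ)/def2-SVP in the gas phase.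

The standard state remains open. Taken at one molar, the harmonic route yields a barrier of 20.4 kcal/mol above the separated molecules, in free energy (harmonic, 1 M) at ωB97M-V/def2-TZVP//B3LYP-D3(BJ)/def2-SVP in the gas phase. The Grimme route then yields a barrier of 20.7 kcal/mol above the separated molecules, in free energy (low modes after Grimme, 1 M) at ωB97M-V/def2-TZVP//B3LYP-D3(BJ)/def2-SVP in the gas phase.

All of these count from the separated molecules. What happens when the count starts at the complex that the two partners form? The calculation now has a barrier of 16.5 kcal/mol above the complex of the two partners, in electronic energy at ωB97M-V/def2-TZVP//B3LYP-D3(BJ)/def2-SVP in the gas phase. For free energy, the same start yields a barrier of 18.7 kcal/mol above the complex of the two partners, in free energy (harmonic, 1 atm) at ωB97M-V/def2-TZVP//B3LYP-D3(BJ)/def2-SVP in the gas phase.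

How far apart do the two zeros lie at the level of the geometries? Counted from the complex of the two partners the barrier in electronic energy at B3LYP-D3(BJ)/def2-SVP in the gas phase is 11.1 kcal/mol higher than counted from the separated molecules. The depth of the complex is no sharp number here: in a double-zeta basis close partners borrow each other's basis functions, and that lowers both the complex and the transition state by a few kcal/mol against the separated molecules.

Where does the step lead? It shows a reaction energy that comes to -48.4 kcal/mol between the minima at the two ends of the path, in electronic energy at ωB97M-V/def2-TZVP//B3LYP-D3(BJ)/def2-SVP in the gas phase. The geometry level has a reaction energy that comes to -45.1 kcal/mol between the minima at the two ends of the path, in electronic energy at B3LYP-D3(BJ)/def2-SVP in the gas phase.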